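Start with the groups on the reacting atoms, and keep the drawing in front of you: `C[N-:5][N+:7]#[C:3]C(F)(F)F.C[C:6]#[C:8]c1c(F)c(F)c(F)c(F)c1F>>C[n:5]1[n:7][c:3](C(F)(F)F)[c:8](-c2c(F)c(F)c(F)c(F)c2F)[c:6]1C`. As drawn, from left to right, this step is a 1,3-dipolar cycloaddition of a nitrile imine to an alkyne. What do you find on the nitrile imine? N5 carries a methyl group and the formal negative charge, and its neighbour N7 carries the formal positive charge. N7 is joined by a triple bond to C3, and C3 bears a trifluoromethyl group. Now the alkyne: what stands on either end of its triple bond? C6 bears a methyl group, and C8 bears a pentafluorophenyl ring, a six-membered carbon ring with a fluorine on each of its five remaining positions. Which atoms meet? Two bonds form. C3-C8 forms between the carbon of the nitrile imine and the alkyne carbon with the pentafluorophenyl ring, and N5-C6 forms between the methylated nitrogen and the alkyne carbon with the methyl group. What is new in the product? You now have a five-membered ring of two nitrogens and three carbons, in which N5, N7, C3, C8 and C6 stand in that order, and the formal charges are absent. The two methyl groups now sit on the neighbouring ring atoms N5 and C6, and the trifluoromethyl group and the pentafluorophenyl ring sit on the neighbouring ring atoms C3 and C8. The geometries come from B3LYP-D3(BJ)/def2-SVP; the barriers, electronic energies in the gas phase, count from the complex of the two partners. This step's barrier reads 12.8 kcal/mol at B3LYP-D3(BJ)/def2-SVP and 14.6 kcal/mol at ωB97M-V/def2-TZVP, a move by +1.8 kcal/mol. In its class the 121 steps computed alike have a median move of +1.7 kcal/mol; eight of ten moves range from +0.7 kcal/mol to +2.5 kcal/mol: this step lies inside that span. On a next step computed alike the B3LYP-D3(BJ)/def2-SVP barrier and the class's median together estimate the barrier that ωB97M-V/def2-TZVP would give, allowance 1.0 kcal/mol: for eight of ten or more of the counted steps the allowance was enough. This step's own barriers, 12.8 kcal/mol at B3LYP-D3(BJ)/def2-SVP and 14.6 kcal/mol at ωB97M-V/def2-TZVP, differ by 1.8 kcal/mol; after the median is added the sum, 14.5 kcal/mol, stands 0.1 kcal/mol away, within the allowance. The 121 steps counted include this step.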